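The forecaster could see the two drawn structures, the list of bonds that change, and the shape asked for; it saw no energy, no length and no bond order from the calculation. The reactant is `CC(C)(C)/[CH:4]=[CH:7]\[O:2][CH2:6]/[CH:3]=[CH:5]/C` and the product is `CC(C)(C)[C@H:4]([C@@H:5](C)[CH:3]=[CH2:6])[CH:7]=[O:2]`. In the reactant, O2 links a vinyl part, C4 and C7, to an allyl part, C6, C3 and C5. C4 bears a tert-butyl group and C5 bears a methyl group. C4-C5 forms and O2-C6 breaks. In the drawn product C7 and O2 make up an aldehyde group, and C3 and C6 make up a terminal alkene. The reacting atoms form a ring of six atoms at the transition state, and its shape is a boat.

The forecaster reasoned that both substituents would sit directly at the forming bond. It reasoned that a boat would lie above a chair of the same substrate, and that the tert-butyl group would add a further cost. The barrier was therefore expected to exceed that of an unsubstituted chair rearrangement by these two additions. The forecaster thought that the oxygen lone pair would support the fragment left by the departing carbon. It expected the substituents at the two termini to hold back the closing of the new carbon-carbon bond. Cleavage of the carbon-oxygen bond should thus be stretched at the saddle point while the carbon-carbon distance should still be long. The forecaster judged that the conversion of an enol ether into a carbonyl compound would release much energy, and it concluded that the saddle point would therefore look like the reactant.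

The geometry comes next. The breaking bond starts with O2-C6 at 1.41 Å at the reactant end of the path, and the optimised saddle point has O2-C6 at 2.07 Å at the transition state. On this distance, the forecast of 1.95 Å for O2-C6 was 0.12 Å too short, which counts as a hit. The other changing distance of the ring appears as C4-C5 at 2.56 Å, and the path ends with C4-C5 at 1.58 Å at the product end of the path. The blind forecast of 2.35 Å for C4-C5 at the transition state was 0.21 Å too short.

The height of the saddle point needs a convention: unless something else is named, an energy here is a free energy (harmonic, 1 atm) at ωB97M-V/def2-TZVP on geometries from B3LYP-D3(BJ)/def2-SVP in the gas phase, and a barrier is counted from the reactant at its lowest located minimum. For the boat path the calculation finds a barrier of 39.9 kcal/mol in free energy (harmonic, 1 atm) above the reactant at its lowest located minimum at ωB97M-V/def2-TZVP//B3LYP-D3(BJ)/def2-SVP in the gas phase. As to that height, the blind forecast of 38.0 kcal/mol for the barrier in free energy (harmonic, 1 atm) above the reactant at its lowest located minimum at ωB97M-V/def2-TZVP//B3LYP-D3(BJ)/def2-SVP in the gas phase was 1.9 kcal/mol too low, which counts as a hit. The two sides of the reaction are separated by a reaction energy of -11.3 kcal/mol in free energy (harmonic, 1 atm) between the separate, relaxed molecules of the two sides at ωB97M-V/def2-TZVP//B3LYP-D3(BJ)/def2-SVP in the gas phase.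

What remains is the place of the saddle point between the two ends of the path. For this question, the bond orders are of Wiberg's kind, in the IAO basis and the charges are IAO charges, at B3LYP-D3(BJ)/def2-SVP. The saddle point shows a bond order of 0.33 for O2-C6 at the transition state and a bond order of 0.24 for C4-C5. Counted as progress, O2-C6 stands at 66% of its change in bond order, and C4-C5 stands at 25% of its change in bond order. The other bonds of the ring show a bond order of 1.43 for C7-O2, a bond order of 1.45 for C6-C3 and a bond order of 1.49 for C4-C7. The ring is completed by a bond order of 1.50 for C3-C5. The mean of the progress is computed too: on average the two forming and breaking bonds stand at 46% of their change in bond order. The blind forecast that the transition state would be early does not hold: the saddle point is central.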